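Which bonds change in the step `N[c:8]1[cH:3][n:2][cH:9][n:5]1N>>N/[C:8]([C@@H:3]1[N:2]=[CH:9]1)=[N:5]\N`, and how far is its barrier corrected? As drawn, an amino group sits on C8 and a second amino group on the neighbouring ring nitrogen N5, while C3 and C9 each bear one hydrogen and N2 bears no substituent. The class of this step gathers steps that start from one molecule, drawn from two public data sets and recomputed at one level, in each of which, as here, a carbon-carbon bond forms, an aromatic carbon-nitrogen bond breaks, two aromatic carbon-nitrogen bonds become double bonds, an aromatic carbon-carbon bond becomes a single bond and an aromatic carbon-nitrogen bond becomes a single bond. In the steps of one class the same bonds change and the same ones share an atom; the members have at most 9 non-hydrogen atoms. The reactant is an imidazole, a five-membered ring running C8, C3, N2, C9, N5 and back to C8. C9 stands between the two ring nitrogens, and C3 stands between C8 and N2. N5-C9 breaks, which opens the ring between the nitrogen bearing an amino group and the carbon beside it. C9-C3 forms across N2. C8-C3 drops to a single bond, and C3-N2 drops to a single bond. N5-C8 rises to a double bond, and C9-N2 rises to a double bond. The product is an azirine, with a new three-membered ring of C3, N2 and C9. In it C9 bears one hydrogen, and C3, a stereocentre as drawn, bears one hydrogen and the open chain through C8. C8 now bears an amino group and the double bond to N5, and N5 ends that chain with its amino group. The two barriers are taken from the minimum at the reactant end of the path; one level serves throughout, B3LYP-D3(BJ)/def2-SVP, for geometries and harmonic frequencies too; free energies are for an ideal gas at 1 atm, 298.15 K; in this class one molecule passes through the saddle point. Three terms lead from the electronic barrier to the free energy of activation: zero-point energy, thermal enthalpy, and minus the temperature times the entropy, each as a change. A correction of -3.8 kcal/mol leads from this step's barrier of 93.8 kcal/mol in electronic energy to 90.0 kcal/mol in free energy. -0.6 kcal/mol is the entropy term by itself: translation and nearly all rotation of the single molecule carry through to the saddle point unchanged. In the 51 steps counted for this class the median correction is -4.2 kcal/mol, four in five from -5.1 kcal/mol to -3.2 kcal/mol; this step's correction lies inside that range. With only the electronic barrier of a further step in hand: take off 4.2 kcal/mol, keep 1.0 kcal/mol as margin; at least four of five counted steps lay inside. Here: 93.8 kcal/mol less 4.2 kcal/mol leaves 89.6 kcal/mol, against 90.0 kcal/mol computed: 0.4 kcal/mol apart, inside the margin.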